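`C[N+:6]([B-:1](F)(F)[CH2:3][C:7](c1c(F)c(F)c(F)c(F)c1F)=[CH2:9])=[CH2:5]>>C[N:6]([B:1](F)F)[CH2:5][CH2:9][C:7](c1c(F)c(F)c(F)c(F)c1F)=[CH2:3]`

`C[N+:6]([B-:1](F)(F)[CH2:3][C:7](c1ccc(Cl)cc1)=[CH2:9])=[CH2:5]>>C[N:6]([B:1](F)F)[CH2:5][CH2:9][C:7](c1ccc(Cl)cc1)=[CH2:3]`

Each of the two reactions drawn here, read from left to right, is a transfer of the allyl group from boron to the imine carbon within the adduct of an allylborane with an imine, over a ring of six, giving an aminoborane.

Same in both: the core of the adduct. N6 carries a methyl group, a double bond to the methylene carbon C5 and a bond to B1, and it bears the formal plus charge. B1 carries two fluorines and the methylene carbon C3, and it bears the formal minus charge. From C3 the allyl unit runs on to C7, which is double-bonded to the terminal methylene carbon C9. Bond changes, the same for both members: C9-C5 forms and C3-B1 breaks. C9-C7 drops to a single bond, C7-C3 rises to a double bond, and N6-C5 drops to a single bond. The ring of six runs through B1, C3, C7, C9, C5 and N6.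

The one group changed is the aryl group on C7. The pentafluorophenyl member has a benzene ring with fluorine on all five free positions; the 4-chlorophenyl member has a benzene ring with one chlorine, on the carbon opposite the point of attachment. C7 is a ring member and keeps its three neighbours. Its two ring neighbours, C9 and C3, are the atoms with a bond that forms or breaks.

Each product is an aminoborane. N6, uncharged, is bonded to the methyl group, B1 and C5, and B1 keeps its two fluorines. C5 and C9 link N6 to C7 as two methylene groups, and C7 bears the aryl group and the terminal methylene C3.

The geometries come from B3LYP-D3(BJ)/def2-SVP for both levels; a gap is called only where it is larger than 1.0 kcal/mol; the zero of both barriers is the reactant at its lowest located minimum; the numbers compared are electronic energies in the gas phase. At M06-2X/def2-TZVP, the pentafluorophenyl member has a barrier of 10.1 kcal/mol and the 4-chlorophenyl member one of 6.3 kcal/mol, a gap of 3.8 kcal/mol with the 4-chlorophenyl member as the lower. At ωB97M-V/def2-TZVP one finds a barrier of 11.1 kcal/mol for the pentafluorophenyl member and of 6.8 kcal/mol for the 4-chlorophenyl member, a gap of 4.3 kcal/mol with the 4-chlorophenyl member as the lower. The pentafluorophenyl member's barrier moves by +1.0 kcal/mol from M06-2X/def2-TZVP to ωB97M-V/def2-TZVP, the 4-chlorophenyl member's by +0.5 kcal/mol; taken as the 4-chlorophenyl member's barrier less the pentafluorophenyl member's, the gap is -3.8 kcal/mol at M06-2X/def2-TZVP and -4.3 kcal/mol at ωB97M-V/def2-TZVP, a move of 0.5 kcal/mol. Among 101 counted pairs that 97 reactions of the class form, by size, the median move is 0.9 kcal/mol for a barrier and 0.2 kcal/mol for a gap, and eight gaps of ten move by 0.4 kcal/mol or less; where the gap is called at M06-2X/def2-TZVP, in 78 pairs, the order holds at ωB97M-V/def2-TZVP in 76, turns in none and is too close to call in 2; this pair is among those counted. For a further pair of this class, the gap at M06-2X/def2-TZVP stands for the gap at ωB97M-V/def2-TZVP, give or take 0.4 kcal/mol in eight cases of ten; a single barrier is another matter: its median move, 0.9 kcal/mol, is at least twice the gap's, 0.2 kcal/mol; how true either level is lies outside these numbers. This pair's gap moves by 0.5 kcal/mol, beyond the allowance of 0.4 kcal/mol; and the order stands: the lower barrier is the 4-chlorophenyl member's at M06-2X/def2-TZVP and at ωB97M-V/def2-TZVP.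

How often such an estimate holds was counted on some computed cases of the class; for further cases it may hold less often.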